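I start with the ring in which the bonds change, and I write the step down to read it: `O=[N+]([O-])c1cccc([C@H:4]2[CH:9]=[CH:3][CH2:2][S@:5](=O)[O:8]2)c1>>O=[N+]([O-])c1cccc(/[CH:4]=[CH:9]/[CH:3]=[CH2:2])c1.O=[S:5]=[O:8]`. In the reactant, C4, C9, C3, C2, S5 and O8 are joined in one ring. The nitro-bearing benzene ring stands on C4, and S5 carries a second oxygen. As drawn, from left to right, this step is a retro-hetero-Diels-Alder loss of sulfur dioxide from a sultine to a diene. Two bonds break: C2-S5 and C4-O8. C3-C9 drops to a single bond. C2-C3 rises to a double bond. C9-C4 rises to a double bond. O8-S5 rises to a double bond. The saddle point has the reacting atoms in a ring of six atoms, exo in shape.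

The saddle point and the minima on both sides were optimised at B3LYP-D3(BJ)/def2-SVP. Every other level here is a single point on those geometries. How high is the barrier at each level? What reaction energy does each level give? How far do the numbers differ from level to level?

What follows is electronic energy at B3LYP-D3(BJ)/def2-SVP in the gas phase wherever nothing else is named, with each barrier counted from the reactant at its lowest located minimum. I begin with the level of the geometries. The calculation finds a barrier of 15.9 kcal/mol in electronic energy above the reactant at its lowest located minimum at B3LYP-D3(BJ)/def2-SVP in the gas phase. Beside it I note a reaction energy of 9.3 kcal/mol in electronic energy between the separate, relaxed molecules of the two sides at B3LYP-D3(BJ)/def2-SVP in the gas phase.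

Then the single points. The step shows a barrier of 15.3 kcal/mol in electronic energy above the reactant at its lowest located minimum at B3LYP/6-31G(d)//B3LYP-D3(BJ)/def2-SVP in the gas phase. I write down a reaction energy of 0.5 kcal/mol in electronic energy between the separate, relaxed molecules of the two sides at B3LYP/6-31G(d)//B3LYP-D3(BJ)/def2-SVP in the gas phase. In electronic energy in the gas phase, the change from B3LYP-D3(BJ)/def2-SVP to B3LYP/6-31G(d)//B3LYP-D3(BJ)/def2-SVP moves the barrier, counted from the reactant at its lowest located minimum, by 0.6 kcal/mol, which counts as about the same.

Now another name. Here I have a barrier of 25.3 kcal/mol in electronic energy above the reactant at its lowest located minimum at M06-2X/6-31G(d)//B3LYP-D3(BJ)/def2-SVP in the gas phase. With it goes a reaction energy of 15.5 kcal/mol in electronic energy between the separate, relaxed molecules of the two sides at M06-2X/6-31G(d)//B3LYP-D3(BJ)/def2-SVP in the gas phase. In electronic energy in the gas phase, the change from B3LYP-D3(BJ)/def2-SVP to M06-2X/6-31G(d)//B3LYP-D3(BJ)/def2-SVP raises the barrier, counted from the reactant at its lowest located minimum, by 9.4 kcal/mol.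

I keep that name and change the basis set. The step carries a barrier of 21.8 kcal/mol in electronic energy above the reactant at its lowest located minimum at M06-2X/def2-TZVP//B3LYP-D3(BJ)/def2-SVP in the gas phase. I note a reaction energy of 7.0 kcal/mol in electronic energy between the separate, relaxed molecules of the two sides at M06-2X/def2-TZVP//B3LYP-D3(BJ)/def2-SVP in the gas phase. In electronic energy in the gas phase, the change from B3LYP-D3(BJ)/def2-SVP to M06-2X/def2-TZVP//B3LYP-D3(BJ)/def2-SVP raises the barrier, counted from the reactant at its lowest located minimum, by 5.8 kcal/mol.

One last pair remains. The calculation yields a barrier of 21.0 kcal/mol in electronic energy above the reactant at its lowest located minimum at PBE0-D3(BJ)/def2-SVP//B3LYP-D3(BJ)/def2-SVP in the gas phase. Beside it stands a reaction energy of 16.7 kcal/mol in electronic energy between the separate, relaxed molecules of the two sides at PBE0-D3(BJ)/def2-SVP//B3LYP-D3(BJ)/def2-SVP in the gas phase. In electronic energy in the gas phase, the change from B3LYP-D3(BJ)/def2-SVP to PBE0-D3(BJ)/def2-SVP//B3LYP-D3(BJ)/def2-SVP raises the barrier, counted from the reactant at its lowest located minimum, by 5.1 kcal/mol.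

I change the basis set once more. The step shows a barrier of 17.0 kcal/mol in electronic energy above the reactant at its lowest located minimum at PBE0-D3(BJ)/def2-TZVP//B3LYP-D3(BJ)/def2-SVP in the gas phase. I close with a reaction energy of 7.8 kcal/mol in electronic energy between the separate, relaxed molecules of the two sides at PBE0-D3(BJ)/def2-TZVP//B3LYP-D3(BJ)/def2-SVP in the gas phase.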